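In `[O:2]=[CH2:7].C[CH2:3][C:1](N)(O)[OH:9]>>N[C:1](O)=[O:9].C[CH2:3][CH2:7][OH:2]`, formaldehyde offers the carbonyl carbon C7, which bears two hydrogens and the doubly bonded oxygen O2. Its partner is an aminodiol whose carbon C1 bears an amino group, a hydroxyl group, another hydroxyl group made up of O9 and H9, and the methylene carbon C3 of an ethyl group. A carbon-carbon bond forms, a hydrogen-oxygen bond forms, a carbon-carbon bond breaks, a hydrogen-oxygen bond breaks, a carbon-oxygen single bond becomes a double bond and a carbon-oxygen double bond becomes a single bond: this pattern the step shares with the other members of its class, steps that start from two molecules, all from a public data set, all recomputed at one level. The class takes in which changing bonds share an atom and leaves out all else in a structure; in size the members go up to 10 non-hydrogen atoms. Both molecules are neutral as drawn, and C3 stands next to C1, the carbon that bears all the heteroatoms of the aminodiol. C3-C1 breaks and C7-C3 forms, which detaches the ethyl group from C1 and joins it to C7. H9-O9 breaks and O2-H9 forms, which places H9 on O2. C7-O2 drops to a single bond, and C1-O9 rises to a double bond. At the saddle point the reacting atoms C7, O2, H9, O9, C1 and C3 form a ring of six atoms. The new molecules are carbamic acid, whose C1 bears the amino group, a hydroxyl group and the carbonyl oxygen O9, and propanol, whose C7 bears the ethyl group, two hydrogens and the hydroxyl group of O2 and the former H9. The two barriers told here count from the separated molecules; in this class two molecules meet at the saddle point; all at B3LYP-D3(BJ)/def2-SVP, geometries and harmonic frequencies too, as ideal gases at 298.15 K and 1 atm each. Zero-point energy, thermal enthalpy and entropy all change on the way up; the first two changes, and minus the temperature times the third, make the electronic barrier a free energy of activation. A correction of +12.0 kcal/mol leads from this step's barrier of 41.0 kcal/mol in electronic energy to 53.0 kcal/mol in free energy. Two molecules become one unit at the saddle point, so free motion turns into vibration: the entropy term alone comes to +12.0 kcal/mol. 109 of this class's steps give a median correction of +10.8 kcal/mol; their middle four fifths span +9.4 kcal/mol to +12.7 kcal/mol; the step told here lies inside that range. With only the electronic barrier of a further step in hand: add 10.8 kcal/mol, keep 1.9 kcal/mol as margin; at least four of five counted steps lay inside. Here: 41.0 kcal/mol plus 10.8 kcal/mol makes 51.8 kcal/mol, against 53.0 kcal/mol computed: 1.2 kcal/mol apart, inside the margin. This step's electronic barrier is better taken from ωB97M-V/def2-TZVP, which on the same geometries gives 53.7 kcal/mol.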